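`Brc1ccc([C@@H:5]([F:3])[CH2:9][SiH3:7])cc1`

Take the two-carbon chain in the middle of this molecule. C5 carries the fluorine, F3, along with a hydrogen and a bromine-bearing benzene ring. Its neighbour C9 is a methylene group that carries the silyl group, with Si7 at its centre. Fluorine and silicon therefore sit on adjacent carbons. The reaction as drawn is `Brc1ccc([C@@H:5]([F:3])[CH2:9][SiH3:7])cc1>>[F:3][SiH3:7].Brc1ccc([CH:5]=[CH2:9])cc1`. Reading across the arrow, the Si7-F3 bond forms, while the Si7-C9 and C5-F3 bonds break. C9-C5 rises to a double bond, giving the alkene `C=Cc1ccc(Br)cc1`, and the fluorine leaves on silicon as `F[SiH3]`. The step drawn here, read from left to right, is a four-centre beta-elimination of a 2-substituted ethylsilane.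

A chemist sizing up this step asks for one figure, but what does that figure mean? How high is the saddle point, from which starting point is that height counted, and how much does it shift with the method and the medium?

Energies are given in electronic energy at ωB97M-V/def2-TZVP//B3LYP-D3(BJ)/def2-SVP in the gas phase and a barrier is counted from the reactant at its lowest located minimum, unless something else is named. The calculation puts the climb at a barrier of 30.4 kcal/mol at ωB97M-V/def2-TZVP//B3LYP-D3(BJ)/def2-SVP in the gas phase, in electronic energy, above the reactant at its lowest located minimum. The path offers a second place to start from, the minimum at its reactant end. Counted from there, the step has a barrier of 29.5 kcal/mol at ωB97M-V/def2-TZVP//B3LYP-D3(BJ)/def2-SVP in the gas phase, in electronic energy, above the minimum at the reactant end of the path.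

Now keep the structures and swap the method. With the saddle point and the minima on both sides kept as optimised at B3LYP-D3(BJ)/def2-SVP, the barrier in electronic energy above the reactant at its lowest located minimum in the gas phase comes to 31.5 kcal/mol at B3LYP-D3(BJ)/def2-SVP, 29.7 kcal/mol at B3LYP/6-31G(d), 30.0 kcal/mol at B3LYP-D3(BJ)/6-31G(d), 33.9 kcal/mol at M06-2X/def2-TZVP and 30.4 kcal/mol at ωB97M-V/def2-TZVP. Each swap can also be set against the method that supplied the geometries. For the first, in electronic energy in the gas phase, the change from B3LYP-D3(BJ)/def2-SVP to B3LYP/6-31G(d)//B3LYP-D3(BJ)/def2-SVP lowers the barrier, counted from the reactant at its lowest located minimum, by 1.8 kcal/mol. For the second, in electronic energy in the gas phase, the change from B3LYP-D3(BJ)/def2-SVP to B3LYP-D3(BJ)/6-31G(d)//B3LYP-D3(BJ)/def2-SVP lowers the barrier, counted from the reactant at its lowest located minimum, by 1.5 kcal/mol. For the third, in electronic energy in the gas phase, the change from B3LYP-D3(BJ)/def2-SVP to M06-2X/def2-TZVP//B3LYP-D3(BJ)/def2-SVP raises the barrier, counted from the reactant at its lowest located minimum, by 2.4 kcal/mol.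

Last comes the medium around the molecule, with two solvents and two models of each. In the first case, at B3LYP-D3(BJ)/def2-SVP, in electronic energy, a conductor-like polarizable continuum model of acetonitrile in place of the gas phase lowers the barrier, counted from the reactant at its lowest located minimum, by 3.6 kcal/mol. In the second, at B3LYP-D3(BJ)/def2-SVP, in electronic energy, the SMD (solvation model based on density) continuum model of acetonitrile in place of the gas phase lowers the barrier, counted from the reactant at its lowest located minimum, by 4.1 kcal/mol. Turning to the other solvent, at B3LYP-D3(BJ)/def2-SVP, in electronic energy, a conductor-like polarizable continuum model of toluene in place of the gas phase lowers the barrier, counted from the reactant at its lowest located minimum, by 2.0 kcal/mol. In the final case, at B3LYP-D3(BJ)/def2-SVP, in electronic energy, the SMD (solvation model based on density) continuum model of toluene in place of the gas phase lowers the barrier, counted from the reactant at its lowest located minimum, by 1.9 kcal/mol.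

Where does the step lead? The path shows a -15.6 kcal/mol reaction energy at B3LYP-D3(BJ)/def2-SVP in the gas phase, in electronic energy, between the minima at the two ends of the path. It also shows a -18.6 kcal/mol reaction energy at ωB97M-V/def2-TZVP//B3LYP-D3(BJ)/def2-SVP in the gas phase, in electronic energy, between the minima at the two ends of the path.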